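`C/[N:3]=[CH:9]/[O:2][CH:8]=O>>C[N:3]([CH:9]=[O:2])[CH:8]=O`

`C/[N:3]=[CH:9]/[O:2][C:8](=O)c1cccc(F)c1>>C[N:3]([CH:9]=[O:2])[C:8](=O)c1cccc(F)c1`

Read from left to right, both reactions drawn here are of one class: each is a Mumm rearrangement.

The single change between the two structures is the group on C8: a hydrogen atom in the hydrogen member, a 3-fluorophenyl ring in the 3-fluorophenyl member. C8 is a carbonyl carbon and one of the reacting atoms, so the varied group sits directly on an atom that gains one bond and loses another. The ring's fluorine stands meta to the ring carbon bonded to C8. In both reactants a methyl group stands on N3, and N3 is double-bonded to C9, which bears one hydrogen and the oxygen O2. O2 links C9 to C8, and C8 also carries a doubly bonded oxygen of its own. Each reactant is an isoimide. In both reactions the N3-C8 bond forms and the O2-C8 bond breaks. The C9-O2 bond rises to a double bond, and the C9-N3 bond drops to a single bond. Each product is an imide with the methyl group on N3. The hydrogen member gives two formyl groups on N3; the 3-fluorophenyl member gives one formyl group and one carbonyl group bearing the 3-fluorophenyl ring.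

The zero of both barriers is the reactant at its lowest located minimum; the barriers are told in electronic energy, in the gas phase; no lower barrier is named where the two lie within 1.0 kcal/mol; each structure is the one optimised at B3LYP-D3(BJ)/def2-SVP, whatever the level of its energy. At B3LYP/def2-SVP one finds a barrier of 23.0 kcal/mol for the hydrogen member and of 24.4 kcal/mol for the 3-fluorophenyl member; the hydrogen member's is the lower by 1.4 kcal/mol. The barriers at B3LYP-D3(BJ)/def2-SVP are 22.8 kcal/mol for the hydrogen member and 22.6 kcal/mol for the 3-fluorophenyl member: 0.2 kcal/mol apart, and so too close to call. Set against B3LYP/def2-SVP, B3LYP-D3(BJ)/def2-SVP moves the hydrogen member's barrier by -0.2 kcal/mol and the 3-fluorophenyl member's by -1.8 kcal/mol; with its sign, as the 3-fluorophenyl member's barrier less the hydrogen member's, the gap reads +1.4 kcal/mol and then -0.2 kcal/mol: a move of 1.6 kcal/mol. For the 136 pairs counted in this class, which 109 reactions make up, a barrier's move has a median size of 1.3 kcal/mol, a gap's move one of 0.6 kcal/mol, and eight of ten gaps move by no more than 1.4 kcal/mol; counted over the 92 pairs whose gap is called at B3LYP/def2-SVP: the same order at B3LYP-D3(BJ)/def2-SVP in 67, the other order in none, too close to call in 25; the count holds this pair too. Should a further pair of this class come up, what the gap is at B3LYP/def2-SVP serves as the estimate at B3LYP-D3(BJ)/def2-SVP, and 1.4 kcal/mol is what eight of ten keep within; a single barrier is another matter: its median move, 1.3 kcal/mol, is at least twice the gap's, 0.6 kcal/mol; these numbers are on the change of level alone, not on how true either level is. This pair's own move of the gap, 1.6 kcal/mol, lies beyond the 1.4 kcal/mol of eight in ten; the pair's order, called at B3LYP/def2-SVP, comes too close to call at B3LYP-D3(BJ)/def2-SVP.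

How often such an estimate holds was counted on some computed cases of the class; for further cases it may hold less often.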